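How far apart do this step's two barriers stand, and what may I allow for on a next step of the same kind?

Three bonds are at stake in `CC[CH:7](CC)[CH2:1][S@+:9](C)[CH2-:4]>>C[S:9][CH3:4].CC[C:7](CC)=[CH2:1]`: H7-C4 forms, H7-C7 breaks, C1-S9 breaks. As drawn, from left to right, this step is an alpha',beta elimination of a free sulfonium ylide over five centres, the ylide carbon taking the beta hydrogen, giving an alkene and a sulfide. In the reactant `[CH2-:4][S@@+:9](C)[CH2:1][CH:7](CC)CC`, S9 has a positive formal charge and is bonded to a methyl group, to C1 and to C4. C4 is a methylene carbon with a negative formal charge. C1 is a methylene carbon joined to C7, and C7 bears two ethyl groups and H7. The product side has two neutral molecules. In the sulfide `C[S:9][CH3:4]`, C4 now bears the former H7 and is a methyl group on S9. In the alkene `[CH2:1]=[C:7](CC)CC`, C7-C1 rises to a double bond, and C1 is a methylene end.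

Both barriers are electronic energies in the gas phase, counted from the reactant at its lowest located minimum, on geometries from B3LYP-D3(BJ)/def2-SVP. This step's barrier is 11.5 kcal/mol at B3LYP/def2-SVP and 10.9 kcal/mol at B3LYP-D3(BJ)/def2-SVP: it moves by -0.6 kcal/mol. The median move among 62 steps of its class computed alike is +0.2 kcal/mol; between -0.9 kcal/mol and +0.8 kcal/mol fall eight of ten moves: this step lies inside that span. In the median the class hardly moves, by +0.2 kcal/mol: what matters is the allowance; what carries over to a next step computed alike is the barrier at B3LYP/def2-SVP plus the class's median, with an allowance of 1.1 kcal/mol, as an estimate of the barrier at B3LYP-D3(BJ)/def2-SVP: among the steps counted the allowance covered eight of ten or more. Before anything is added, this step's two barriers stand 0.6 kcal/mol apart; once the median is added the distance is 0.8 kcal/mol (the sum: 11.7 kcal/mol): within the allowance; on this step the median added makes the miss larger, not smaller. This step is itself among the 62 steps counted. On the same geometries the more reliable ωB97M-V/def2-TZVP gives this step a barrier of 19.8 kcal/mol.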